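A: The structures come first: `[nH]1c(Nc2ccc(c([C:4](=[CH2:9])C)c2)C)cc(=O)n(c1=O)CCCCOC.[CH2:7][N:2](C)C>>C(Cn1c([nH]c(cc1=O)Nc1ccc(C)c(c1)[C:4]([CH2:9][CH2:7][N:2](C)C)C)=O)CCOC`. The forecaster reasoned that the carbon radical would attack C9 and move the unpaired electron onto C4. It expected C4 to become a tertiary benzylic radical, stabilised by its methyl group and by the arene.

B: The drawing shows an attack of a carbon radical at the unsubstituted end of a vinyl arene. How did the forecaster get from there to a geometry for the transition state?

A: It reasoned that a carbon-carbon sigma bond replacing a pi bond would make the step clearly exothermic. It expected an early transition state with a long forming bond C9-C7.

B: And the height of the barrier? What would the radical itself contribute?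

A: The forecaster thought the nitrogen lone pair would make the radical electron-rich and relatively stabilised. It expected that stabilisation to reduce the exothermicity somewhat. It also expected the high-lying singly occupied orbital to interact well with the styrene-type acceptor orbital.

B: Does the aryl ring change that?

A: The forecaster reasoned that the ortho methyl group would twist the isopropenyl group partly out of the ring plane. That twist should reduce conjugation and raise the barrier slightly. It thought the uracil-type group would offer some acceptor character.

B: What about free energy?

A: The forecaster argued that the partners would form a floppy association. Tightening them into a more ordered transition state should cost some additional free energy. It reasoned that the main cost of bringing the partners together would lie outside the barrier.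

B: Then on to the calculation.

A: One convention: energies are gas-phase free energy (low modes after Grimme, 1 atm and 298 K), counted from the two partners' complex. The neural network potential OrbMol v2 provided both energies and geometries.

B: How does the step come out overall?

A: It comes out with a reaction energy of -13.0 kcal/mol from one end of the path to the other.

B: And how high does the barrier lie?

A: The computation yields a barrier of 10.5 kcal/mol. The blind forecast of 8.0 kcal/mol for the barrier came out 2.5 kcal/mol too low. A single arrangement and conformer of the partners was followed, and a lower one may exist.

B: Now the geometry. C9-C4 is a double bond in the reactant and becomes a single bond in the product. Which lengths go with that?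

A: The optimised structures have C9-C4 measuring 1.33 Å at the path's reactant end, C9-C4 at 1.36 Å at the saddle and C9-C4 at 1.49 Å at the path's end.

B: And N2-C7, at the nitrogen of the radical?

A: There the computed geometries show N2-C7 of length 1.38 Å at the path's start, N2-C7 at 1.37 Å at the transition state and N2-C7 at 1.45 Å at the end of the path.

B: And the bond that forms between C9 and C7?

A: The optimised structures have a C9-C7 distance of 1.55 Å in the path's last minimum and C9-C7 at 2.29 Å in the transition structure. The guess of 2.36 Å for C9-C7 was 0.07 Å too long. The potential stands in for ωB97M-V with def2-TZVPD.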